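`[N-:2]=[N+:8]=[O:7].CC(=O)[C:3]1=[CH:4]C(=O)C=CC1=O`

As drawn, an acetyl group and a ring carbonyl group sit on C3, while another ring carbonyl group and one hydrogen sit on C4: `[N-:2]=[N+:8]=[O:7].CC(=O)[C:3]1=[CH:4]C(=O)C=CC1=O>>CC(=O)[C@:3]12C(=O)C=CC(=O)[C@H:4]1[N:2]=[N:8][O:7]2`. As drawn, from left to right, this step is a 1,3-dipolar cycloaddition of nitrous oxide to an alkene. The alkene partner is an acetyl-bearing benzoquinone, a six-membered carbon ring with two ring carbonyl groups para to each other and two carbon-carbon double bonds, of which the one between C3 and C4 reacts. Nitrous oxide is a chain of three atoms with N8 in the centre, doubly bonded to both N2 and O7; N2 carries the formal negative charge and N8 the formal positive charge. The product is a single bicyclic molecule with no formal charges: a five-membered ring of C3, C4, N2, N8 and O7 is fused to the six-membered ring, and the two rings share the C3-C4 bond. Two bonds form: O7-C3 joins the oxygen end of the chain to the acetyl-bearing carbon, and N2-C4 joins the nitrogen end to the carbon bearing hydrogen. C3-C4 drops to a single bond, and O7-N8 drops to a single bond. C3 and C4 are both drawn as stereocentres in the product. Both levels are run on one set of geometries, from B3LYP-D3(BJ)/def2-SVP; all energies are electronic energies in the gas phase; each reaction energy is taken between the separate, relaxed molecules of the two sides. At B3LYP/def2-SVP this step's reaction energy is 9.1 kcal/mol; at B3LYP-D3(BJ)/def2-SVP it is 3.4 kcal/mol; that is a shift of -5.7 kcal/mol. In this class, with 152 steps counted, the shift has a median of -5.1 kcal/mol, eight of ten from -6.3 kcal/mol to -3.9 kcal/mol; this step is among those counted and lies inside that span. For a further step in this class, the class's rule gives its reaction energy at B3LYP-D3(BJ)/def2-SVP as the one at B3LYP/def2-SVP less 5.1 kcal/mol, allowing 1.2 kcal/mol (how far the span above reaches from its median); what the margin covers is the shift's spread among the counted steps, not the error of either level. On this step: 9.1 kcal/mol less 5.1 kcal/mol gives 4.0 kcal/mol; the value computed at B3LYP-D3(BJ)/def2-SVP is 3.4 kcal/mol; the difference, 0.6 kcal/mol, is inside the margin. On the same geometries ωB97M-V/def2-TZVP gives this step a reaction energy of -2.8 kcal/mol. Whether the step is uphill or downhill therefore depends on the level.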